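Question: for the step `C/[CH:2]=[C:4](\C)[C:7](=O)[O:9]N>>C[CH:2]([O:9]N)[C:4](C)=[C:7]=O`, how high is the barrier, and how does that number depend on the level at which the energy is taken?

Answer. Start from the structure of the reactant, `C/[CH:2]=[C:4](\C)[C:7](=O)[O:9]N`. C2 is an alkene carbon that carries one hydrogen and one methyl group. Its partner in the double bond, C4, carries a second methyl group and the carbonyl carbon C7. C7 holds its own carbonyl oxygen and, by a single bond, the oxygen O9, and O9 in turn carries an amino group. In the product, `C[CH:2]([O:9]N)[C:4](C)=[C:7]=O`, O9 with its amino group sits on C2, while C7 keeps only C4 and the carbonyl oxygen as neighbours.

From the two drawings the bond changes can be read directly. C2-O9 forms. C7-O9 breaks. C4-C2 drops to a single bond. C7-C4 rises to a double bond, which leaves two cumulated double bonds at C7. The oxygen therefore moves from one end of the three-carbon chain C7, C4, C2 to the other end. At the saddle point the reacting atoms C2, C4, C7 and O9 form a ring of four atoms.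

The saddle point and the minima on both sides of it were optimised at B3LYP-D3(BJ)/def2-SVP, and every other level is a single point on those structures. Two things are open. What does each level give for the climb to the saddle point? By how much does the number move against the value of the level that gave the geometries?

A convention comes before any energy: energies are given in electronic energy at B3LYP-D3(BJ)/def2-SVP in the gas phase, unless something else is named, and a barrier is counted from the minimum at the reactant end of the path.

For the barriers, the calculation gives the following result: keeping the structures of the saddle point and of the minima on both sides as B3LYP-D3(BJ)/def2-SVP gave them, the barrier in electronic energy above the minimum at the reactant end of the path in the gas phase is 53.2 kcal/mol at B3LYP-D3(BJ)/def2-SVP, 53.7 kcal/mol at B3LYP/def2-SVP and 59.0 kcal/mol at M06-2X/def2-TZVP.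

The reaction energies come next, in the same order of levels. At the level of the geometries the calculation gives a reaction energy of 17.3 kcal/mol in electronic energy between the minima at the two ends of the path at B3LYP-D3(BJ)/def2-SVP in the gas phase. The second level gives a reaction energy of 17.8 kcal/mol in electronic energy between the minima at the two ends of the path at B3LYP/def2-SVP//B3LYP-D3(BJ)/def2-SVP in the gas phase. The third gives a reaction energy of 14.8 kcal/mol in electronic energy between the minima at the two ends of the path at M06-2X/def2-TZVP//B3LYP-D3(BJ)/def2-SVP in the gas phase.

Now the shifts of the barrier against the level of the geometries. According to the calculation, in electronic energy in the gas phase, the change from B3LYP-D3(BJ)/def2-SVP to B3LYP/def2-SVP//B3LYP-D3(BJ)/def2-SVP moves the barrier, counted from the minimum at the reactant end of the path, by 0.6 kcal/mol, which counts as about the same. For the other level, in electronic energy in the gas phase, the change from B3LYP-D3(BJ)/def2-SVP to M06-2X/def2-TZVP//B3LYP-D3(BJ)/def2-SVP raises the barrier, counted from the minimum at the reactant end of the path, by 5.9 kcal/mol.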